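In `C/[CH:7]=[N:8]\N.C[CH2:4][N:9]=[O:1]>>C[CH:7]([N:8](N)[N:9]=[O:1])[CH2:4]C`, the new bonds C4-C7 and N9-N8 have to form and C4-N9 has to break. C7-N8 drops to a single bond. So N9, with O1 still attached, ends on N8, and C4 ends on C7. What has to be known about the structure in between? At the saddle point four of the five labelled atoms form a ring, and a bond that changes only in its computed order, N9-O1, lies outside it.

A careful reader then asks where that saddle point was found. It was optimised, with the minima on both sides, at B3LYP-D3(BJ)/def2-SVP in gas phase; every other level in this account is a single point on those geometries. Two things stay open. How high is the barrier for this step? And how far does that number differ from one level to the next?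

A figure needs its level and its zero named. What follows is electronic energy at B3LYP-D3(BJ)/def2-SVP in the gas phase wherever nothing else is named, with each barrier counted from the separated molecules. What does the dispersion term contribute to the barrier? In the calculation, at B3LYP-D3(BJ)/def2-SVP, in electronic energy, the D3(BJ) dispersion term lowers the barrier, counted from the separated molecules, by 6.8 kcal/mol. What does going to the other level on these geometries do to the barrier? As computed, set against B3LYP-D3(BJ)/def2-SVP, M06-2X/def2-TZVP//B3LYP-D3(BJ)/def2-SVP raises the barrier, counted from the separated molecules, by 12.0 kcal/mol, both in electronic energy in the gas phase.

A shift gives a difference and leaves the height itself to be asked. What, then, is the barrier, level by level? For this step, with the saddle point and the minima on both sides kept as optimised at B3LYP-D3(BJ)/def2-SVP, the barrier in electronic energy above the separated molecules in the gas phase comes to 45.4 kcal/mol at B3LYP-D3(BJ)/def2-SVP, 52.2 kcal/mol at B3LYP/def2-SVP and 57.4 kcal/mol at M06-2X/def2-TZVP.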